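I have two molecules in front of me and four ways to join them. The diene is `F/[CH:1]=[CH:3]/[CH:5]=[CH2:2]`. The aldehyde is `Fc1cccc([CH:9]=[O:4])c1`. The whole fork starts from this one pair, and I hold the labels fixed for all four paths. C1 carries the fluorine and C2 is the methylene end. The carbonyl group has C9 and O4, and C9 carries the fluorophenyl ring.

What differs? I name the paths by how the ends pair up, and by endo or exo. Here is one pairing, as drawn: `F/[CH:1]=[CH:3]/[CH:5]=[CH2:2].Fc1cccc([CH:9]=[O:4])c1>>Fc1cccc([C@H:9]2[CH2:2][CH:5]=[CH:3][C@H:1](F)[O:4]2)c1`. Two bonds form: C2-C9 and C1-O4. The exo meta path ends at `Fc1cccc([C@H:9]2[CH2:2][CH:5]=[CH:3][C@H:1](F)[O:4]2)c1`, and the endo meta path ends at `Fc1cccc([C@@H:9]2[CH2:2][CH:5]=[CH:3][C@H:1](F)[O:4]2)c1`. I compare those two drawings: same connections, opposite configuration at C9.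

The other pairing swaps the ends: `F/[CH:1]=[CH:3]/[CH:5]=[CH2:2].Fc1cccc([CH:9]=[O:4])c1>>Fc1cccc([C@@H:9]2[C@@H:1](F)[CH:3]=[CH:5][CH2:2][O:4]2)c1`. Again two bonds form, now C1-C9 and C2-O4. The exo ortho path ends at `Fc1cccc([C@H:9]2[O:4][CH2:2][CH:5]=[CH:3][C@@H:1]2F)c1`, and the endo ortho path ends at `Fc1cccc([C@H:9]2[O:4][CH2:2][CH:5]=[CH:3][C@H:1]2F)c1`. These two drawings differ in configuration at C1.

I check what the swap does to the products. In the meta products, the fluorine and O4 share C1. In the ortho products, the fluorine on C1 sits next to C9, the carbon with the aryl ring. On the meta side, C9-O4 drops to a single bond. C5-C3 rises to a double bond. C2-C5 and C3-C1 drop to single bonds. At each transition state the reacting atoms form a ring of six atoms.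

Three things are open. Which pairing of ends gives the lowest barrier? Inside each pairing, how do endo and exo compare? What differs at the saddle points themselves?

I go to the saddle points and read the forming bonds as plain lengths. In the meta pair I find C2-C9 at 2.13 Å and C1-O4 at 1.95 Å at the transition state of the exo meta path, and C2-C9 at 2.09 Å and C1-O4 at 1.96 Å at the transition state of the endo meta path. The ortho pair has C1-C9 at 2.14 Å and C2-O4 at 1.92 Å at the transition state of the exo ortho path, and C1-C9 at 2.09 Å and C2-O4 at 1.94 Å at the transition state of the endo ortho path.

Now the heights. Energies are given in electronic energy at ωB97M-V/def2-TZVP//B3LYP-D3(BJ)/def2-SVP in the gas phase and a barrier is counted from the separated molecules, unless something else is named. How high does each saddle point stand? In the calculation, in rising order of the barrier in electronic energy above the separated molecules at ωB97M-V/def2-TZVP//B3LYP-D3(BJ)/def2-SVP in the gas phase: the endo meta path, 21.6 kcal/mol; the exo meta path, 23.4 kcal/mol; the endo ortho path, 25.3 kcal/mol; the exo ortho path, 27.4 kcal/mol. Between them stands a range of 5.8 kcal/mol between the lowest and the highest value of the barrier in electronic energy above the separated molecules at ωB97M-V/def2-TZVP//B3LYP-D3(BJ)/def2-SVP in the gas phase in the series.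

I commit to the meta comparison now. The endo meta path is favoured over the exo meta path, of the paths computed. Inside that pair, the barrier in electronic energy above the separated molecules at ωB97M-V/def2-TZVP//B3LYP-D3(BJ)/def2-SVP in the gas phase of the endo meta path lies 1.8 kcal/mol below that of the exo meta path. Across the two pairings, the barrier in electronic energy above the separated molecules at ωB97M-V/def2-TZVP//B3LYP-D3(BJ)/def2-SVP in the gas phase of the endo ortho path lies 3.7 kcal/mol above that of the endo meta path.

What sets the saddle points apart? One note for the rest: bond orders are Wiberg bond orders in the IAO basis and charges are IAO charges, at B3LYP-D3(BJ)/def2-SVP. I ask where each one stands along its path. The transition state of the exo meta path is early, while the transition state of the endo meta path is central. For the ortho pair, the transition state of the exo ortho path is central, and the transition state of the endo ortho path is central.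

Which new bond has come further on the ortho side? C2-O4 and C1-C9 are about equally far along at the transition state of the exo ortho path, and at the transition state of the endo ortho path, C2-O4 and C1-C9 are about equally far along.

Then the charges at the two ends of the diene. One meta saddle point carries 0.31 e on C1 at the transition state of the exo meta path and -0.30 e on C2. Its partner carries 0.30 e on C1 at the transition state of the endo meta path and -0.30 e on C2. I put the same question to the ortho side. There I read 0.14 e on C1 at the transition state of the exo ortho path and -0.12 e on C2. Its partner has 0.14 e on C1 at the transition state of the endo ortho path and -0.12 e on C2.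

The carbonyl atoms come now. On one side I read 0.15 e on C9 at the transition state of the exo meta path and -0.44 e on O4. On the other I read 0.13 e on C9 at the transition state of the exo ortho path and -0.41 e on O4.

How far does the meta gap hang on the method? The method used for the geometries comes to a barrier on the exo meta path of 18.5 kcal/mol in electronic energy above the separated molecules at B3LYP-D3(BJ)/def2-SVP in the gas phase. For the partner path it comes to a barrier on the endo meta path of 16.8 kcal/mol in electronic energy above the separated molecules at B3LYP-D3(BJ)/def2-SVP in the gas phase.

Next I turn to the four products, where the calculation runs in rising order of the reaction energy in electronic energy between the separate, relaxed molecules of the two sides at ωB97M-V/def2-TZVP//B3LYP-D3(BJ)/def2-SVP in the gas phase: the exo meta path, -33.5 kcal/mol; the endo meta path, -29.0 kcal/mol; the exo ortho path, -25.0 kcal/mol, and the endo ortho path, -24.1 kcal/mol, about the same. Does the reaction energy go along with the barrier here? Among the four paths, in four of the five pairs that differ in both, the lower barrier in electronic energy above the separated molecules at ωB97M-V/def2-TZVP//B3LYP-D3(BJ)/def2-SVP in the gas phase goes with the lower reaction energy between the separate, relaxed molecules of the two sides, in the other one with the higher; in one further pair the barrier differs though the reaction energy does not.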